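`Fc1ccc([N:8]=[N+:3]=[N-:5])cc1.OC[C:2]#[CH:9]>>OC[c:2]1[n:5][n:3][n:8](-c2ccc(F)cc2)[cH:9]1`

`Fc1ccc([N:8]=[N+:3]=[N-:5])cc1.CC[C:2]#[CH:9]>>CC[c:2]1[n:5][n:3][n:8](-c2ccc(F)cc2)[cH:9]1`

The two reactions drawn here belong to one class: read from left to right, each is a 1,3-dipolar cycloaddition of an azide to an alkyne.

Same in both: the azide, para-fluorophenyl azide. Its nitrogen chain runs N8, N3, N5. N8 is bonded to the aryl ring, N3 carries the formal plus charge, and N5 is the terminal nitrogen with the formal minus charge. The fluorine is on the ring carbon para to N8. The other molecule in each reaction is a terminal alkyne with the triple bond C9-C2: C9 carries the hydrogen, C2 the substituent. In the hydroxymethyl member and the ethyl member alike, two bonds form, N8-C9 and N5-C2, and nothing breaks as drawn. These two new bonds close a five-membered ring of C2, N5, N3, N8 and C9, and C9-C2 and N3-N5 remain in it as ring bonds. The one change: the hydroxymethyl member has a hydroxymethyl group on C2, the ethyl member an ethyl group on C2. That group is directly on an atom that gains a bond. Each group is joined to C2 through a methylene carbon and ends in a hydroxyl oxygen or a methyl carbon, respectively. The products are triazoles with the para-fluorophenyl ring on N8, hydrogen on C9, and the group unchanged on C2.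

At 1.0 kcal/mol or less a gap counts as too close to call; one set of geometries, from B3LYP-D3(BJ)/def2-SVP, serves both kinds of energy, and the harmonic frequencies come from there too; the zero of both barriers is the separated molecules; the level and the medium stay the same throughout: B3LYP-D3(BJ)/def2-SVP, in the gas phase; for the free energies every molecule counts as an ideal gas at 1 atm and 298.15 K; the free energy, unlike the electronic energy, counts that two separate molecules give up free motion to reach one saddle point.

In electronic energy, the hydroxymethyl member has a barrier of 12.0 kcal/mol and the ethyl member one of 14.5 kcal/mol; the hydroxymethyl member's is the lower by 2.5 kcal/mol.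

In free energy one finds a barrier of 24.6 kcal/mol for the hydroxymethyl member and of 26.5 kcal/mol for the ethyl member, a gap of 1.9 kcal/mol with the hydroxymethyl member as the lower.

With the change of the kind of energy the hydroxymethyl member's barrier moves by +12.6 kcal/mol and the ethyl member's by +12.0 kcal/mol; with its sign, as the ethyl member's barrier less the hydroxymethyl member's, the gap reads +2.5 kcal/mol and then +1.9 kcal/mol: a move of 0.6 kcal/mol.

Over 420 counted pairs, made of 327 reactions of this class, by size, the median move is 12.5 kcal/mol for a barrier and 0.5 kcal/mol for a gap, and eight gaps of ten move by 1.0 kcal/mol or less; 226 of the pairs have a gap that is called in electronic energy: in free energy the order is kept in 165 of these, turned round in 3 and too close to call in 58; this pair is among those counted.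

For a further pair of this class, take the gap in electronic energy as the estimate of the gap in free energy, usually to within 1.0 kcal/mol; a single barrier is another matter: its median move, 12.5 kcal/mol, is at least twice the gap's, 0.5 kcal/mol; the 1.0 kcal/mol comes from the spread of the gaps' moves and says nothing of the error of the harmonic treatment.

Worked on this pair: a move of 0.6 kcal/mol, within the allowance of 1.0 kcal/mol; the order of the two holds, with the hydroxymethyl member the lower in electronic energy as in free energy.

How often such an estimate holds was counted on some computed cases of the class; for further cases it may hold less often.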